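Start at the reactant end of the path, where every bond still stands as drawn on the left: `Fc1ccccc1/[CH:4]=[CH:3]/[CH2:2][SiH3:6]>>Fc1ccccc1[C@@H:4]([CH:3]=[CH2:2])[SiH3:6]`.

The step drawn here, read from left to right, is a 1,3-silyl shift of an allylsilane.

I read the left side as a short chain, with silicon at one end and an aromatic ring at the other. C2 is a methylene carbon: it carries two hydrogens and the silyl group, whose silicon is Si6, and it is bonded to C3. C3 carries one hydrogen and is joined by the double bond to C4. C4 carries one hydrogen and the aromatic ring, so the double bond is attached directly to that ring. The alkene is drawn trans, with the ring and C2 on opposite sides of the double bond. The ring is a benzene ring with one fluorine, placed on the ring carbon next to the one bonded to C4. Si6 carries three hydrogens and nothing else, so the silicon has no alkyl or aryl groups on it.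

Now the right side. Si6 is bonded to C4, and C4 has four different groups on it: a hydrogen, the fluorinated ring, the silyl group and a vinyl group made up of C3 and C2. That makes C4 a stereocentre, drawn as a single hand. C2 is now a terminal methylene, and C4 stands between the ring and the double bond. The product is an allylsilane as well, and an isomer of the starting material.

Four bonds change, all of them involving the stretch of atoms from C2 to C4. Si6-C4 forms and Si6-C2 breaks. C2-C3 rises to a double bond, and C3-C4 drops to a single bond. The silyl group therefore moves from one end of the three-carbon unit to the other, from a carbon bearing two hydrogens to the carbon bearing the ring, with C3 in the middle of both structures. Each carbon keeps its hydrogens, and the ring keeps its fluorine.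

Counted from the minimum at the reactant end of the path, the energies are electronic, at B3LYP-D3(BJ)/def2-SVP in the gas phase; how far a bond has come is measured by the share made of its change in Wiberg bond order from end to end of the path. This step's barrier is 46.9 kcal/mol and its reaction energy +6.1 kcal/mol. The saddle point has Si6-C4 at 2.37 Å (bond order 0.23) and Si6-C2 at 2.39 Å (bond order 0.22). On the mean the two forming and breaking bonds have come 51% of their way at the saddle point; the 45 steps of its class computed alike show a median of 52%, eight of ten between 50% and 54%: this step lies at the lower edge of that span, within a point of its end. Up to a reaction energy of +4.2 kcal/mol, their median, these steps make up the less uphill half, with saddle points at a median of 51%; the other half at 53%: in this class the bonds have come less far at the saddle points of the less uphill steps; this step is of the more uphill half. Three classes, computed alike and ordered by their median reaction energies, each with that median and, behind it, the median of how far the bonds have come at its saddle points: a gas-phase insertion of a singlet carbene into the O-H bond of a single alcohol molecule, 31 steps: -60.7 kcal/mol, 59%; a 1,3-dipolar cycloaddition of an azimine to an alkene, 183 steps: -29.1 kcal/mol, 39%; this step's class, 45 steps: +4.2 kcal/mol, 52%. Of every 100 steps of this step's class 0 have the bond in Si6-C4's place further along at the saddle point, 100 the one in Si6-C2's place, and in 0 the two are level or no call can be made; in this step Si6-C2 is the further along. On a next step of this step's class allow for 2 points to either side of the class's median: eight of ten or more of its steps lie within that; less far the less uphill that next step is.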